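Question: for the fragmentation `C=[CH:6][CH2:7][C:1](C)(C)[NH:9]C>>C[C:1](C)=[CH2:7].C=[CH:6][NH:9]C`, what would somebody who sees only the structures forecast for the barrier, for the lengths of the changing bonds to nitrogen and for the position of the transition state, and what does the calculation give?

The forecaster pictured the methylamino group shifting from the quaternary carbon to the inner alkene carbon inside a ring of four reacting atoms. It reasoned that orbital overlap in so small a ring would be weak, so that the barrier should be large. The forecaster thought that the two methyl groups on the quaternary carbon would let that carbon tolerate developing positive character. It reasoned that the nitrogen lone pair could begin to conjugate with the double bond of the new enamine, which would give the migrating group some push. The forecaster argued that a carbon-carbon bond and a carbon-nitrogen bond would have to break at once, so that these two helps should soften the barrier without removing it. For the geometry, the forecaster expected the breaking bond from nitrogen to be stretched beyond a normal carbon-nitrogen distance, and it expected the forming bond to nitrogen to be still long. The forecaster judged that bond making and bond breaking would be evenly shared among the four atoms, so that the transition state should be central.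

The drawn structures say this much. In the reactant `C=[CH:6][CH2:7][C:1](C)(C)[NH:9]C`, N9 is bonded to C1, C1 to C7 and C7 to C6. In the products `C[C:1](C)=[CH2:7]` and `C=[CH:6][NH:9]C`, N9 sits on C6. Between the two pictures N9-C6 forms, C7-C6 breaks, C1-N9 breaks, and C1-C7 rises to a double bond. The four atoms C1, N9, C6 and C7 make up the ring at the saddle point.

For the geometry of that ring the calculation gives 1.53 Å for N9-C6 and 1.70 Å for C7-C6 and 1.96 Å for C1-N9 at the transition state. A word on the quantities that describe how much each bond has changed: bond orders are Wiberg bond orders in the IAO basis and charges are IAO charges, at B3LYP-D3(BJ)/def2-SVP on the data set's geometries. The calculation gives N9-C6 with a bond order of 0.87 at the transition state, C7-C6 with a bond order of 0.74 and C1-N9 with a bond order of 0.48. For the fourth side of the ring it gives C1-C7 with a bond order of 1.11. Expressed as shares of the whole change, N9-C6 stands at 75% of its change in bond order, and C1-N9 stands at 52% of its change in bond order. For the carbon-carbon bond, C7-C6 stands at 28% of its change in bond order. Bond making and bond breaking are thus less evenly shared than the forecaster expected. Averaged over the ring, the three forming and breaking bonds have made 51% of their change in bond order on average.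

Now the energies, with their convention: the level is B3LYP-D3/TZVP in the gas phase and the energies are given in electronic energy, unless something else is named; a barrier is counted from the reactant as the data set optimised it on its own. The energies are the RGD1 data set's own, at B3LYP-D3/TZVP; the set assigned the saddle point to this reaction with a trained classifier and reports no path followed from it at a DFT level; bond orders and charges are ours, at B3LYP-D3(BJ)/def2-SVP on the data set's geometries. The calculation gives a barrier in electronic energy at B3LYP-D3/TZVP in the gas phase (above the reactant as the data set optimised it on its own) that comes to 77.8 kcal/mol. Between the two sides it gives a reaction energy of 12.8 kcal/mol in electronic energy at B3LYP-D3/TZVP in the gas phase (between the molecules of the two sides, each as the data set optimised it on its own). For the way back it gives a 65.0 kcal/mol reverse barrier in electronic energy at B3LYP-D3/TZVP in the gas phase (above the separate products, each as the data set optimised it on its own).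

The verdicts come item by item. On the height of the saddle point: the blind forecast of 58.0 kcal/mol for the barrier in electronic energy at B3LYP-D3/TZVP in the gas phase (above the reactant as the data set optimised it on its own) came out 19.8 kcal/mol too low. On the new bond to nitrogen: the blind forecast of 2.10 Å for N9-C6 at the transition state came out 0.57 Å too long. On the old bond to nitrogen: the forecast of 2.20 Å for C1-N9 came out 0.24 Å too long. On the position of the saddle point: the blind forecast that the transition state would be central holds: this is a central transition state.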